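`F/[CH:3]=[CH:8]/[CH:4]=[CH2:2].C[N:9]=[O:1]`

Two new bonds have to be made here: C2-N9 forms and C3-O1 forms. Nothing is cut outright. Within the diene `[CH2:2]=[CH:4]/[CH:8]=[CH:3]/F`, C2-C4 drops to a single bond, C8-C3 drops to a single bond, and C4-C8 rises to a double bond. In the nitroso partner `C[N:9]=[O:1]`, N9-O1 drops to a single bond. The fluorine stands on C3, the carbon that takes the oxygen, and the methyl group stands on N9. Written out with its labels, the step is `F/[CH:3]=[CH:8]/[CH:4]=[CH2:2].C[N:9]=[O:1]>>C[N:9]1[CH2:2][CH:4]=[CH:8][C@H:3](F)[O:1]1`, and the product `CN1CC=C[C@H](F)O1` holds nitrogen and oxygen side by side in its ring.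

At the saddle point the reacting atoms form a ring of six, and the approach is exo. That structure, and the minima on both sides of it, were optimised at B3LYP-D3(BJ)/def2-SVP; the other levels are single points on those same structures.

For anyone planning around this step the questions are plain. How high is the barrier? And how far does the number depend on the level that is named beside it?

A word on conventions comes before any energy: unless something else is named, an energy here is an electronic energy at B3LYP-D3(BJ)/def2-SVP in the gas phase, and a barrier is counted from the separated molecules.

The shifts come before the barriers, beginning with the levels that share a name with the starting one. Set against B3LYP-D3(BJ)/def2-SVP, B3LYP/6-31G(d)//B3LYP-D3(BJ)/def2-SVP raises the barrier, counted from the separated molecules, by 5.5 kcal/mol, both in electronic energy in the gas phase. With the triple-zeta basis set, set against B3LYP-D3(BJ)/def2-SVP, B3LYP-D3(BJ)/def2-TZVP//B3LYP-D3(BJ)/def2-SVP raises the barrier, counted from the separated molecules, by 4.1 kcal/mol, both in electronic energy in the gas phase.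

Then the two levels of the other family. Set against B3LYP-D3(BJ)/def2-SVP, M06-2X/6-31G(d)//B3LYP-D3(BJ)/def2-SVP raises the barrier, counted from the separated molecules, by 5.9 kcal/mol, both in electronic energy in the gas phase. Set against B3LYP-D3(BJ)/def2-SVP, M06-2X/6-311+G(d,p)//B3LYP-D3(BJ)/def2-SVP raises the barrier, counted from the separated molecules, by 8.4 kcal/mol, both in electronic energy in the gas phase.

Now the barriers themselves, one number for each level named: keeping the structures of the saddle point and of the minima on both sides as B3LYP-D3(BJ)/def2-SVP gave them, the barrier in electronic energy above the separated molecules in the gas phase is 10.6 kcal/mol at B3LYP-D3(BJ)/def2-SVP, 16.1 kcal/mol at B3LYP/6-31G(d), 14.7 kcal/mol at B3LYP-D3(BJ)/def2-TZVP, 19.0 kcal/mol at M06-2X/6-311+G(d,p) and 16.6 kcal/mol at M06-2X/6-31G(d).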